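`C[CH:5]=[N+:2]=[N-:9].C[C:8](C)=[CH:4]C=O`

Notes to self on the ring of five reacting atoms: C5, N2, N9, C4 and C8. Three of them, C5, N2 and N9, come from `CC=[N+]=[N-]`, written with labels as `C[CH:5]=[N+:2]=[N-:9]`. Here C5 carries a methyl group and a hydrogen, N2 sits in the middle with the formal positive charge, and N9 is the terminal nitrogen with the formal negative charge. The other two, C8 and C4, are the alkene carbons of `CC(C)=CC=O`, labelled `C[C:8](C)=[CH:4]C=O`. C8 carries two methyl groups; C4 carries a hydrogen and the aldehyde group. The shape given for the transition state has the aldehyde carbonyl group s-cis to the C8-C4 double bond.

The whole reaction is `C[CH:5]=[N+:2]=[N-:9].C[C:8](C)=[CH:4]C=O>>C[C@H:5]1[N:2]=[N:9][C@H:4](C=O)[C:8]1(C)C`. Reading the product `C[C@H:5]1[N:2]=[N:9][C@H:4](C=O)[C:8]1(C)C`, the ring as drawn goes C5, N2, N9, C4, C8 and back to C5. Two bonds are new. C5-C8 forms, joining the methyl-bearing carbon to the carbon with two methyl groups. N9-C4 forms, joining the terminal nitrogen to the carbon next to the aldehyde group. Inside the old fragments, C5-N2 drops to a single bond and C8-C4 drops to a single bond. The nitrogen-nitrogen double bond is drawn double on both sides, so I leave it to the side.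

Questions to carry along the path. Where do the atoms of the two new bonds stand at the reactant end of the stretch in which the bonds change, and what is the energy there? How high is the top, and where on the path does it come? Do C5-C8 and N9-C4 close together, or one after the other? And what is left to do close to the product end?

Conventions, so I do not mix things up later: what follows is electronic energy at B3LYP-D3(BJ)/def2-SVP in the gas phase wherever nothing else is named, with each barrier counted from the complex of the two partners. Also, the bond orders are of Wiberg's kind, in the IAO basis.

Start at the reactant end and look at the two gaps, carbon to carbon and nitrogen to carbon. In the calculation, 3% into the stretch of the path in which the bonds change, the electronic energy at B3LYP-D3(BJ)/def2-SVP in the gas phase stands at 7.0 kcal/mol above the complex of the two partners; C5-C8 is 2.62 Å long (bond order 0.08), N9-C4 is 2.75 Å long (0.04).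

Next thing to look at is the top of the path. The saddle point sits on a 14.4 kcal/mol barrier in electronic energy above the complex of the two partners at B3LYP-D3(BJ)/def2-SVP in the gas phase. A single-point energy on the same geometry yields a 16.0 kcal/mol barrier in electronic energy above the complex of the two partners at ωB97M-V/def2-TZVP//B3LYP-D3(BJ)/def2-SVP in the gas phase. On its location, the transition state comes at 35% of the stretch of the path in which the bonds change.

Now the question about the pair of new bonds. The sequence is settled by the computed bond orders: along the path N9-C4 lags behind C5-C8.

Last, move on toward the product end and check the same two distances again, with the bond orders beside them, to see what each bond still has to do. The optimised path has this: 76% into the stretch of the path in which the bonds change, the electronic energy at B3LYP-D3(BJ)/def2-SVP in the gas phase stands at 4.0 kcal/mol below the complex of the two partners; C5-C8 is 1.61 Å long (bond order 0.90), N9-C4 is 2.05 Å long (0.59).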